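The bonds to be made and broken go by the atom labels of the reaction as drawn, `[CH:5]#[N+:1][O-:4].C[C:7]1=[CH:6]CCCC1=O>>C[C@:7]12C(=O)CCC[C@H:6]1[O:4][N:1]=[CH:5]2`. As drawn, from left to right, this step is a 1,3-dipolar cycloaddition of a nitrile oxide to an alkene. Two molecules stand on the left. The first, `[CH:5]#[N+:1][O-:4]`, is a nitrile oxide with a positive formal charge on N1 and a negative formal charge on O4. The second, `C[C:7]1=[CH:6]CCCC1=O`, is a six-membered cyclic ketone with its carbon-carbon double bond, C7-C6, in the ring. Two bonds form. C5-C7 joins C5, the nitrile oxide carbon that bears a hydrogen, to C7, the alkene carbon that carries the methyl group and the carbonyl carbon. O4-C6 joins the nitrile oxide oxygen to C6, the alkene carbon that carries a hydrogen. One molecule stands on the right, `C[C@:7]12C(=O)CCC[C@H:6]1[O:4][N:1]=[CH:5]2`, a bicyclic ketone. Its new ring of five atoms consists of C5, N1, O4, C6 and C7, and it shares C7-C6 with the six-membered ring. In the product, C5-N1 drops to a double bond and C7-C6 drops to a single bond; no connection between two atoms is gone. The formal charges on N1 and O4 are absent from the product. C7 and C6 are stereocentres on the right, each with its configuration drawn. The two reaction energies told here are taken between the separate, relaxed molecules of the two sides, as the product side's energy less the reactant side's; everything here is at B3LYP-D3(BJ)/def2-SVP in the gas phase, the geometries and harmonic frequencies too; in this class two molecules become one. In electronic energy the reaction energy is -36.6 kcal/mol, with zero-point energy -31.8 kcal/mol: this step's correction comes to +4.8 kcal/mol. Every vibration keeps some energy even at absolute zero, its zero-point energy; two molecules end as one, so free motion has turned into further vibrations, and the product side holds more zero-point energy. Whatever the class, over 22,029 computed steps in which two molecules become one, the largest with 28 non-hydrogen atoms, around a median of +4.5 kcal/mol, four in five of the corrections lie from +3.4 kcal/mol to +5.6 kcal/mol; for a similar step of a class not counted here: add 4.5 kcal/mol to its electronic reaction energy; margin 1.1 kcal/mol. That count is mostly of cycloadditions, though, and a whole class of any kind can lie outside its margin. For the 1,539 steps counted in this class alone the correction has a median of +3.8 kcal/mol and spans +3.0 kcal/mol to +4.6 kcal/mol in four cases of five; the step told here stands over that range. The finer rule puts the reaction energy with zero-point energy of a further step of the class at its electronic reaction energy plus 3.8 kcal/mol, margin 0.8 kcal/mol, that range's farthest reach from its median; the margins told here describe the correction's spread, not the reaction energy's accuracy. Worked on this step, the rule by the count of molecules gives -32.1 kcal/mol; computed: -31.8 kcal/mol; 0.3 kcal/mol apart, inside the count's margin of 1.1 kcal/mol. By the class's rule the estimate is -36.6 kcal/mol plus 3.8 kcal/mol, or -32.8 kcal/mol: a gap of 1.0 kcal/mol to the computed -31.8 kcal/mol, outside that rule's margin of 0.8 kcal/mol; the nearer estimate is the coarser one. This step's electronic reaction energy is better taken from ωB97M-V/def2-TZVP, which on the same geometries gives -43.8 kcal/mol.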